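`Clc1ccc([C:2]#[N+:5][S-:7])cc1.C[C:6]#[C:3]C(F)F`

One group separates these two reactions: the substituent on C2, which is 4-chlorophenyl in `[S-:7][N+:5]#[C:2]c1ccc(Cl)cc1` and dimethoxymethyl in `COC([C:2]#[N+:5][S-:7])OC`. The other partner, `C[C:6]#[C:3]C(F)F`, is common to both. In each case C2, N5 and S7 make up a chain, and that chain meets the triple bond between C6 and C3 of the second partner. Two bonds form, C2-C6 and S7-C3. The drawn products, `C[c:6]1[c:2](-c2ccc(Cl)cc2)[n:5][s:7][c:3]1C(F)F` and `COC(OC)[c:2]1[n:5][s:7][c:3](C(F)F)[c:6]1C`, are each built on a five-membered ring. The varied group stands directly on an atom that gains a bond, while S7, the other end of the chain, lies beyond N5 and gains the other new bond.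

Three things are open. What does the exchange do to the barrier? Is its trace confined to C2-C6, the bond at the substituted atom, or does it reach S7-C3 at the other end of the chain? And where does each reaction end?

Energies come first. What follows is electronic energy at ωB97M-V/def2-TZVP on geometries from B3LYP-D3(BJ)/def2-SVP in the gas phase wherever nothing else is named, with each barrier counted from the complex of the two partners. Going from the 4-chlorophenyl member to the dimethoxymethyl member lowers the barrier in electronic energy above the complex of the two partners at ωB97M-V/def2-TZVP//B3LYP-D3(BJ)/def2-SVP in the gas phase by 1.9 kcal/mol, from 19.1 kcal/mol to 17.2 kcal/mol.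

The question then passes to the structures at the saddle points, and to the two new bonds one at a time. Bond orders are Wiberg bond orders in the IAO basis, at B3LYP-D3(BJ)/def2-SVP. The optimised geometries have lengths of 2.37 Å for C2-C6 and 2.63 Å for S7-C3 at the transition state of the 4-chlorophenyl member, beside lengths of 2.35 Å for C2-C6 and 2.74 Å for S7-C3 at the transition state of the dimethoxymethyl member. The group stands on C2. The bond to ask about now is C2-C6, along with the progress of each new bond in bond order. The two members are about the same in the C2-C6 distance, the share of its change in bond order that C2-C6 has made and the share of its change in bond order that S7-C3 has made, all at the transition state. Then comes S7-C3, at the other end of the chain, and its distance. S7-C3 at the transition state of the dimethoxymethyl member, 2.74 Å, is longer than that bond at the transition state of the 4-chlorophenyl member, 2.63 Å.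

How do the two new bonds stand against each other inside a single member? At the transition state of the 4-chlorophenyl member, S7-C3 and C2-C6 are about equally far along, and at the transition state of the dimethoxymethyl member, C2-C6 and S7-C3 are about equally far along. And the place of the saddle point on the path? The transition state is early in both members.

The path ends at the closed ring in both reactions. The reaction energy in electronic energy between the minima at the two ends of the path at ωB97M-V/def2-TZVP//B3LYP-D3(BJ)/def2-SVP in the gas phase for the 4-chlorophenyl member, -77.3 kcal/mol, is higher than that for the dimethoxymethyl member, -80.9 kcal/mol.

And the S7-C3 distance beside the barrier in this pair?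

In this pair the lower barrier in electronic energy above the complex of the two partners at ωB97M-V/def2-TZVP//B3LYP-D3(BJ)/def2-SVP in the gas phase goes with the longer S7-C3 distance at the transition state.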